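`[H]/N=[C:6](C)/[CH:5]=[C:9](/C)[O:2]C`

On C6 of the reactant sit a methyl group and an imine nitrogen that carries one hydrogen, and on C9 sit a methyl group and the oxygen O2, which bears a methyl group of its own, in the step `[H]/N=[C:6](C)/[CH:5]=[C:9](/C)[O:2]C>>[H]/N=[C:6](\C)[O:2]C.C[C:9]#[CH:5]`. The bonds that change in this step: a carbon-oxygen bond forms, a carbon-carbon bond breaks, a carbon-oxygen bond breaks and a carbon-carbon double bond becomes a triple bond; the members of its class, steps that start from one molecule, drawn from a public data set and recomputed here, share this pattern. The sorting looks at the changing bonds and at which of them share an atom, at nothing beyond in the molecule; the members hold up to 10 non-hydrogen atoms. The reactant `[H]/N=[C:6](C)/[CH:5]=[C:9](/C)[O:2]C` is one open chain. C5 carries one hydrogen and stands between C6 and C9, with a single bond to C6 and a double bond to C9. The chain has an imine at one end and an enol ether at the other, and C5 and C9 lie between C6 and O2. In this step the methoxy group shifts from C9 to C6: C9-O2 breaks and the new bond C6-O2 forms. C6-C5 breaks, and the chain parts into two molecules. At the saddle point the reacting atoms C6, C5, C9 and O2 form a ring of four atoms. In the product `[H]/N=[C:6](\C)[O:2]C`, C6 now bears O2 beside its methyl group and imine nitrogen. In the second product, propyne `[CH:5]#[C:9]C`, C9-C5 rises to a triple bond, with C5 bearing one hydrogen and C9 one methyl group. Barriers from the minimum at the reactant end of the path, in electronic energy, in the gas phase, on geometries optimised at B3LYP-D3(BJ)/def2-SVP. Between M06-2X/def2-TZVP and ωB97M-V/def2-TZVP this step's barrier moves by -1.5 kcal/mol: from 94.8 kcal/mol to 93.3 kcal/mol. Its class, 87 steps computed alike, has a median of -2.3 kcal/mol for that change, with eight of ten from -3.5 kcal/mol to -1.5 kcal/mol: this step lies at the upper edge of that span. For a next step of this class computed alike, add the class's median to its barrier at M06-2X/def2-TZVP and allow 1.2 kcal/mol either way for the barrier at ωB97M-V/def2-TZVP: it held in eight of ten or more of these steps. Taken as it is, this step's barrier at M06-2X/def2-TZVP misses the one at ωB97M-V/def2-TZVP by 1.5 kcal/mol; once the median is added the distance is 0.8 kcal/mol (the sum: 92.5 kcal/mol): within the allowance. This step belongs to the 87 steps counted.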